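Here is the step on the board: `COC(=O)[C:7]#[N+:1][S-:3].CC(C)(C)C(=O)[CH:2]=[CH2:5]>>COC(=O)[C:7]1=[N:1][S:3][CH2:5][C@@H:2]1C(=O)C(C)(C)C`. Which bonds have to be made and broken? C7-C2 and S3-C5 are the two bonds to make. No bond breaks outright: C7-N1 drops to a double bond and C2-C5 drops to a single bond. As drawn, from left to right, this step is a 1,3-dipolar cycloaddition of a nitrile sulfide to an alkene.

What are the two molecules? The one on the left is a chain of three heavy atoms, C7, N1 and S3, drawn with a triple bond between C7 and N1. N1 carries a formal positive charge and S3 a formal negative charge, and the molecule as a whole is neutral. C7 bears the methyl ester group, while S3 is a terminal atom with nothing else attached. The molecule on the right is an alkene whose two carbons differ. C5 is a methylene end with two hydrogens. C2 has one hydrogen and bears a ketone carbonyl, and that carbonyl carbon carries a tert-butyl group.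

Which end meets which? Read the labels: C7, the carbon with the ester group, joins C2, the carbon with the ketone group, and S3 joins the methylene end C5. What do you get? A five-membered ring of C7, N1, S3, C5 and C2, with both formal charges gone. The ring holds a double bond between C7 and N1, with the ester group still on C7, and C2 is now a stereocentre, drawn with one defined configuration, bearing the ketone group and one hydrogen.

Electronic energies in the gas phase, barriers from the complex of the two partners; both levels on geometries from B3LYP-D3(BJ)/def2-SVP. The two molecules first bind to a complex that lies 3.9 kcal/mol below them at B3LYP/def2-SVP; from the separated molecules the saddle point stands at 9.9 kcal/mol: the barriers here count from the complex, where the climb starts. The depth of the complex is no sharp number here: in a double-zeta basis close partners borrow each other's basis functions, and that lowers both the complex and the transition state by a few kcal/mol against the separated molecules. This step's barrier reads 13.8 kcal/mol at B3LYP/def2-SVP and 11.7 kcal/mol at B3LYP-D3(BJ)/def2-SVP, a move by -2.1 kcal/mol. For that change the class's median is -2.7 kcal/mol over 667 steps computed alike; eight of ten lie between -3.8 kcal/mol and -1.2 kcal/mol; this step lies inside that span. In eight of ten or more of these steps the class's median, added to the barrier at B3LYP/def2-SVP, gave the barrier at B3LYP-D3(BJ)/def2-SVP to within 1.5 kcal/mol: on a next step of the class computed alike allow for that much. This step's own sum, 11.1 kcal/mol, misses its barrier at B3LYP-D3(BJ)/def2-SVP by 0.6 kcal/mol: within the allowance; without the median added the miss is 2.1 kcal/mol; this step is one of the 667 steps counted.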